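The forecaster had the two drawn molecules, the list of bonds that change, and the method to be used. It had no geometry, no energy and no charge from any calculation. As for the names, partner A is `CS[c:1]1[cH:8][cH:4][cH:2]o1`, which bears C1, C2, C4 and C8, and partner B is `C/[CH:3]=[CH:7]/C=O`, which bears C3 and C7. As drawn, C1 carries the methylthio group, C3 carries a methyl group, and C7 carries the aldehyde group. C1-C7 forms and C2-C3 forms, so a new six-membered carbon ring closes and the oxygen of partner A becomes a bridge across it. The whole change is `CS[c:1]1o[cH:2][cH:4][cH:8]1.C/[CH:3]=[CH:7]/C=O>>CS[C@:1]12O[C@H:2]([CH:4]=[CH:8]1)[C@@H:3](C)[C@@H:7]2C=O`.

Which of the two new bonds would be the shorter one at the saddle point? The forecaster reasoned that the methylthio group on C1 feeds lone-pair density into the ring. It thought that this would make the remote terminus, C2, the most electron-rich carbon of the four-atom unit. On the other molecule the forecaster reasoned that the aldehyde group pulls density away, so that C3 should be the electron-poor end. The strongest interaction was therefore expected between C2 and C3. That contact should be clearly the shorter of the two, while C1-C7 was expected to stay long.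

How high would the barrier be? The forecaster argued that the five-membered ring of partner A should give up its special stabilisation as it puckers. It thought that the pairing of the two partners would offset part of that cost, and it guessed a barrier on those two considerations.

Where on the path would the saddle point lie? The forecaster judged the partners to be electronically well paired. It pictured both new bonds as still long and the ring as only partly puckered, so it expected an early transition state.

Now the optimised saddle point, in which the reacting atoms form a ring of six, endo, with the enal s-cis. The geometry is a true saddle point with a single imaginary frequency of 344i cm-1. The contact at the carbon bearing the methylthio group comes out as C1-C7 measuring 2.78 Å at the transition state. The forecast of 2.72 Å for C1-C7 was 0.06 Å too short, which counts as a hit.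

The other contact joins the unsubstituted terminus of partner A to the methyl-bearing carbon of partner B. The optimised structure has C2-C3 measuring 1.84 Å. On this distance, the forecast of 2.12 Å for C2-C3 was 0.28 Å too long.

What moves along the reaction coordinate? In the computed mode, of the stretching of the two forming bonds in the imaginary mode, C2-C3 makes up 94%.

How far have the bonds come? A word on definitions is needed here: the bond orders are of Wiberg's kind, in the IAO basis and the charges are IAO charges, at B3LYP-D3(BJ)/def2-SVP. By that count C2-C3 has covered 63% of the way to its product bond order at the transition state, and C1-C7 has covered 14% of the way to its product bond order. For the pair, the two forming bonds have made 39% of their change in bond order on average. Regarding the position of the saddle point on the path, the blind forecast that the transition state would be early holds: the transition state is early.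

How much charge passes between the molecules? In the calculation, partner A has given up 0.29 e of charge at the transition state. The frontier orbitals of the separate molecules give the setting for this, since the gap from the HOMO of partner A to the LUMO of partner B at B3LYP-D3(BJ)/def2-SVP, 3.7 eV, is smaller than the gap from the HOMO of partner B to the LUMO of partner A at B3LYP-D3(BJ)/def2-SVP, 7.2 eV.

The energies remain. The convention comes before them: unless something else is named, an energy here is an electronic energy at M06-2X/def2-TZVP on geometries from B3LYP-D3(BJ)/def2-SVP in the gas phase, and a barrier is counted from the separated molecules. The products are reached with a reaction energy in electronic energy between the separate, relaxed molecules of the two sides at M06-2X/def2-TZVP//B3LYP-D3(BJ)/def2-SVP in the gas phase that comes to -7.8 kcal/mol. The climb to the saddle point is an 18.5 kcal/mol barrier in electronic energy above the separated molecules at M06-2X/def2-TZVP//B3LYP-D3(BJ)/def2-SVP in the gas phase. The blind forecast of 18.5 kcal/mol for the barrier in electronic energy above the separated molecules at M06-2X/def2-TZVP//B3LYP-D3(BJ)/def2-SVP in the gas phase was exactly right, which counts as a hit.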